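`C[C:5]([CH:1]=[CH2:8])=[CH2:6].N#C[C:2]#[CH:7]>>C[C:5]1=[CH:1][CH2:8][CH:7]=[C:2](C#N)[CH2:6]1`

`c1ccc([C:5]([CH:1]=[CH2:8])=[CH2:6])cc1.N#C[C:2]#[CH:7]>>N#C[C:2]1=[CH:7][CH2:8][CH:1]=[C:5](c2ccccc2)[CH2:6]1`

Each of the two reactions drawn here, read from left to right, is a Diels-Alder reaction with an alkyne as the dienophile.

One atom carries the whole change between the two drawings: the methyl member has a methyl group on C5, and the phenyl member has a phenyl ring there. Each diene is a chain of four carbons, C6, C5, C1 and C8, with double bonds C5-C6 and C8-C1 joined through the single bond C1-C5. In the methyl member this diene is isoprene. The partner in both reactions is cyanoacetylene, a small alkyne with the triple bond C7-C2, where C7 carries a hydrogen and C2 carries the cyano group.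

Two new carbon-carbon bonds form, C8-C7 and C6-C2, tying the ends of the diene to the alkyne carbons. No bond breaks outright. C1-C5 rises to a double bond, C8-C1 drops to a single bond, and so does C5-C6, while C7-C2 ends up as a double bond. The varied group stands on an inner diene carbon: C5 forms no new bond itself, and it is next to C6, which does. Each product is a cyclohexadiene, a ring of six carbons with double bonds C1-C5 and C7-C2 and with methylene carbons at C6 and C8. The cyano group stays on C2, and the methyl or phenyl group stays on C5.

Two barriers that lie 1.0 kcal/mol or less apart count as too close to call; for either member a barrier is the height above the separated molecules; each structure is the one optimised at B3LYP-D3(BJ)/def2-SVP, whatever the level of its energy; all barriers here are electronic energies in the gas phase. At B3LYP/def2-SVP the barrier is 20.6 kcal/mol for the methyl member and 19.0 kcal/mol for the phenyl member: the two lie 1.6 kcal/mol apart, and the phenyl member has the lower barrier. At B3LYP-D3(BJ)/def2-SVP the calculation gives 13.8 kcal/mol for the methyl member and 12.2 kcal/mol for the phenyl member: the phenyl member has the lower barrier, by 1.6 kcal/mol. Set against B3LYP/def2-SVP, B3LYP-D3(BJ)/def2-SVP moves the methyl member's barrier by -6.8 kcal/mol and the phenyl member's by -6.8 kcal/mol: taken as the phenyl member's barrier less the methyl member's, the gap is -1.6 kcal/mol before the change and after, the same to the tenth. Taking the counted pairs of the class together, 215 pairs of 239 reactions, the same change of level moves a barrier by 8.9 kcal/mol in the median and a pair's gap by 0.4 kcal/mol, sizes without sign; eight of ten gaps move by 1.2 kcal/mol or less; 133 of the pairs have a gap that is called at B3LYP/def2-SVP: at B3LYP-D3(BJ)/def2-SVP the order is kept in 114 of these, turned round in none and too close to call in 19; the class's count takes in this pair too. For a further pair of this class, the gap at B3LYP/def2-SVP carries over to B3LYP-D3(BJ)/def2-SVP as it is, within 1.2 kcal/mol in eight cases of ten; a barrier by itself moves by 8.9 kcal/mol in the median, at least twice as far as a gap (0.4 kcal/mol); how true either level is lies outside these numbers. This pair's own move of the gap, 0.0 kcal/mol, lies within the 1.2 kcal/mol that covers eight cases of ten; and the order stands: the lower barrier is the phenyl member's at B3LYP/def2-SVP and at B3LYP-D3(BJ)/def2-SVP.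

How often such an estimate holds was counted on some computed cases of the class; for further cases it may hold less often.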